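In `CC(C)[C:4]#[N+:2][O-:8].C[C:1]([N+](=O)[O-])=[CH2:9]>>CC(C)[C:4]1=[N:2][O:8][C@:1](C)([N+](=O)[O-])[CH2:9]1`, two bonds have to be made, C4-C9 and O8-C1, and none of the bonds between the reacting atoms is broken outright. The step drawn here, read from left to right, is a 1,3-dipolar cycloaddition of a nitrile oxide to an alkene. The nitrile oxide `CC(C)[C:4]#[N+:2][O-:8]` brings the chain C4, N2, O8. C4 is triple-bonded to N2 and carries an isopropyl group, N2 bears the formal positive charge, and O8, joined to N2 by a single bond, bears the formal negative charge. The alkene `[CH2:9]=[C:1](C)[N+](=O)[O-]` brings the double bond C9-C1. C9 is a methylene end with two hydrogens, and C1 carries a methyl group and a nitro group, with no hydrogen on it. The new bond C4-C9 joins the carbon end of the nitrile oxide to the methylene end of the alkene. The new bond O8-C1 joins the oxygen end to the carbon that bears both substituents. C4-N2 drops to a double bond and C9-C1 drops to a single bond, while N2-O8 is drawn as a single bond on both sides of the arrow. At the saddle point the reacting atoms C4, N2, O8, C1 and C9 form a ring of five atoms. The product `CC(C)[C:4]1=[N:2][O:8][C@:1](C)([N+](=O)[O-])[CH2:9]1` contains a new five-membered ring, closed by the two new bonds, and the formal charges on N2 and O8 are gone. C1 now bears four different groups and is drawn as a stereocentre of one configuration, and the nitro group remains on it unchanged. The geometries come from B3LYP-D3(BJ)/def2-SVP; the barriers, electronic energies in the gas phase, count from the separated molecules. -2.7 kcal/mol: by so much this step's barrier moves from M06-2X/def2-TZVP, 12.7 kcal/mol, to ωB97M-V/def2-TZVP, 10.0 kcal/mol. The class's own record, 1,453 steps computed alike: a median move of -3.1 kcal/mol, eight of ten from -3.7 kcal/mol to -2.2 kcal/mol: this step lies inside that span. The barrier at M06-2X/def2-TZVP with the class's median added came within 0.9 kcal/mol of the barrier at ωB97M-V/def2-TZVP in eight of ten or more of these steps: allow for as much on a next step of the class. For this step the sum is 9.6 kcal/mol and the barrier at ωB97M-V/def2-TZVP 10.0 kcal/mol: 0.4 kcal/mol apart, within the allowance.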